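`CC/[CH:7]=[CH:4]/[CH:8]=[CH2:9].N#C[C:2]#[CH:1]`

Let's start with what stays the same in both reactions. One partner is `[CH:1]#[C:2]C#N` each time, with its triple bond C1-C2 and the cyano group on C2. The other partner is a chain of four carbons, C9, C8, C4 and C7, ending in a methylene group at C9. Here is the ethyl member as drawn: `CC/[CH:7]=[CH:4]/[CH:8]=[CH2:9].N#C[C:2]#[CH:1]>>CC[C@H:7]1[CH:4]=[CH:8][CH2:9][C:2](C#N)=[CH:1]1`. And here is the trifluoromethyl member: `FC(F)(F)/[CH:7]=[CH:4]/[CH:8]=[CH2:9].N#C[C:2]#[CH:1]>>N#C[C:2]1=[CH:1][C@@H:7](C(F)(F)F)[CH:4]=[CH:8][CH2:9]1`.

Read the two drawings and you see the same changes. Two bonds form, C9-C2 and C7-C1, and a six-membered ring closes. In the product, C8-C4 is a double bond, C9-C8 and C4-C7 are single bonds, and C2-C1 is a double bond.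

So what differs? One group, the one on C7: ethyl in one reaction, trifluoromethyl in the other. C7 gains a bond, so the change sits directly on a reacting atom. What does this do to the barrier? What happens at each transition state? And where does the step end?

Take the energies now. The setting, unless another is named: electronic energy, ωB97M-V/def2-TZVP//B3LYP-D3(BJ)/def2-SVP, the gas phase, with a barrier measured from the separated molecules. Set the two barriers side by side and you find that going from the ethyl member to the trifluoromethyl member raises the barrier in electronic energy above the separated molecules at ωB97M-V/def2-TZVP//B3LYP-D3(BJ)/def2-SVP in the gas phase by 1.1 kcal/mol, from 19.0 kcal/mol to 20.1 kcal/mol.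

Now turn to the transition state of each member. The changed group stands on C7. The bond to look at is therefore C7-C1. How far has it come in each member? And what about C9-C2, at the other end of the chain? Bond orders are Wiberg bond orders in the IAO basis, at B3LYP-D3(BJ)/def2-SVP. Here the calculation finds that the two members are about the same in the mean share of their change in bond order that the two forming bonds have made, the share of its change in bond order that C9-C2 has made, the share of its change in bond order that C7-C1 has made and the synchronicity, all at the transition state. Where do these structures stand on the path? The transition state is early in both members.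

And where does the step end? For the two products, the reaction energy in electronic energy between the separate, relaxed molecules of the two sides at ωB97M-V/def2-TZVP//B3LYP-D3(BJ)/def2-SVP in the gas phase for the ethyl member, -67.3 kcal/mol, and that for the trifluoromethyl member, -67.6 kcal/mol, are about the same.

Finally, go back to the barriers and take them from the geometry calculation, then judge for yourself how far the effect hangs on the level: the barrier in electronic energy above the separated molecules at B3LYP-D3(BJ)/def2-SVP in the gas phase for the ethyl member, 13.4 kcal/mol, and that for the trifluoromethyl member, 13.9 kcal/mol, are about the same.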